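`Br[c:5]1[n:11][n:10][cH:4][n:8][n:3]1.C[C:7]#[CH:2]>>C[C:7]1=[CH:2][C@H:4]2[N:10]=[N:11][C@:5]1(Br)[N:3]=[N:8]2`

`OC[c:5]1[n:11][n:10][cH:4][n:8][n:3]1.C[C:7]#[CH:2]>>C[C:7]1=[CH:2][C@H:4]2[N:10]=[N:11][C@:5]1(CO)[N:3]=[N:8]2`

Each of the two reactions drawn here, read from left to right, is a Diels-Alder reaction of an azine with an alkyne.

The same alkyne, propyne, comes in for both the bromo member and the hydroxymethyl member: its triple bond runs between C7, which carries the methyl group, and C2, which carries a hydrogen. The same kind of ring comes in too, a tetrazine: six atoms, four of them nitrogen (N3, N8, N10, N11), with the carbons C4 and C5 separated on each side by two nitrogens. C4 carries a hydrogen in both members. Two bonds form, C5-C7 and C4-C2, so the alkyne spans the ring between those two carbons. No bond breaks as drawn. C7-C2 drops to a double bond. N3-N8 rises to a double bond, and N11-N10 rises to a double bond as well. C5-N3, C5-N11, N8-C4 and N10-C4 each drop to a single bond. The one change between the members is the group on C5: a bromine atom in the bromo member, a hydroxymethyl group in the hydroxymethyl member. It sits directly on a reacting atom, the carbon that takes the new bond to C7. The products are bridged bicycles: C4 and C5 are the bridgeheads, linked by three two-atom bridges, C2 to C7, N3 to N8 and N10 to N11, with all four nitrogens kept. C5 keeps its group, and C7 its methyl group.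

Two barriers that lie 1.0 kcal/mol or less apart count as too close to call; the energies in both media rest on the geometries optimised in the gas phase; the barriers are given in electronic energy, all of them at B3LYP-D3(BJ)/def2-SVP; a barrier means, for both members, the height above the separated molecules. For the bromo member the barrier in the gas phase is 13.3 kcal/mol, for the hydroxymethyl member it is 10.9 kcal/mol: the two lie 2.4 kcal/mol apart, and the hydroxymethyl member has the lower barrier. In a conductor-like polarizable continuum model of toluene, the bromo member has a barrier of 13.4 kcal/mol and the hydroxymethyl member one of 11.6 kcal/mol, a gap of 1.8 kcal/mol with the hydroxymethyl member as the lower. The bromo member's barrier moves by +0.1 kcal/mol from the gas phase to the conductor-like model of toluene, the hydroxymethyl member's by +0.7 kcal/mol; the hydroxymethyl member's barrier less the bromo member's makes a gap of -2.4 kcal/mol before the change and of -1.8 kcal/mol after, a move of 0.6 kcal/mol. Taking the counted pairs of the class together, 50 pairs of 50 reactions, a single barrier moves by a median of 0.3 kcal/mol, the gap of a pair by a median of 0.3 kcal/mol, signs left aside; eight of ten gaps stay within 0.6 kcal/mol; 22 of the pairs have a gap that is called in the gas phase: in the conductor-like model of toluene the order is kept in 16 of these, turned round in none and too close to call in 6; this pair is one of those counted. As for a further pair of this class, the gap in the conductor-like model of toluene is usually found within 0.6 kcal/mol of the gap in the gas phase; a barrier's own median move, 0.3 kcal/mol, does not exceed a gap's 0.3 kcal/mol; the 0.6 kcal/mol comes from the spread of the gaps' moves and says nothing of the error of the continuum model. The gap of this pair moves by 0.6 kcal/mol, which lies within the 0.6 kcal/mol that covers eight cases of ten; the order of the two holds, with the hydroxymethyl member the lower in the gas phase as in the conductor-like model of toluene.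

How often such an estimate holds was counted on some computed cases of the class; for further cases it may hold less often.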